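Which bonds have to be made and broken in `COc1ccccc1[C:1](=[S:4])[O:9][c:7]1ccccc1>>COc1ccccc1[C:1]([S:4][c:7]1ccccc1)=[O:9]`? C7-S4 forms and C7-O9 breaks. As drawn, from left to right, this step is a 1,3 shift of an aryl group from oxygen to sulfur in O-aryl thiono compounds.

What do you have on the left? A thionoester. C1 is double-bonded to S4 and single-bonded to O9, and O9 carries a phenyl ring through its ring carbon C7. What is the third partner of C1? A benzene ring, bonded to C1 through one ring carbon, with a methoxy group on the ring carbon right next to that one.

Now look at the right side, where you have a thioester. In it, O9-C1 rises to a double bond and C1-S4 drops to a single bond. You can check this by counting neighbours. How many does S4 have on the left? One, namely C1. On the right it has two, C1 and C7. For O9 you count the reverse: two neighbours on the left, C1 and C7, and one on the right, C1.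

What sits at C7 itself? It is a ring carbon with two ring carbons as neighbours and no hydrogen. The phenyl ring around it bears no substituent apart from the heteroatom on C7, which is O9 on the left and S4 on the right. And the charges? You see no formal charge on any atom, on either side of the arrow.

The comparison is of electronic energies in the gas phase; each reaction energy is taken between the reactant and the product, each at its lowest located minimum; the two levels differ in how the energy is computed, not in the structures: the geometries are those of B3LYP-D3(BJ)/def2-SVP. From M06-2X/def2-TZVP to ωB97M-V/def2-TZVP this step's reaction energy goes from -11.2 kcal/mol to -12.3 kcal/mol: the reaction energy shifts by -1.1 kcal/mol. In this class, with 253 steps counted, shifts run from -1.5 kcal/mol to -1.1 kcal/mol in eight cases of ten, with a median of -1.2 kcal/mol; among those counted, this step lies at the upper end of that span. For a further step of this class, its reaction energy at M06-2X/def2-TZVP less 1.2 kcal/mol stands for the one at ωB97M-V/def2-TZVP, with a margin of 0.3 kcal/mol, that span's farthest reach from its median; such a margin covers the move from one level to the other and says nothing of the error left at the second. On this step: -11.2 kcal/mol less 1.2 kcal/mol gives -12.4 kcal/mol; at ωB97M-V/def2-TZVP the calculation gives -12.3 kcal/mol, a gap of 0.1 kcal/mol, inside the margin; the rule aside, 1.1 kcal/mol separates the value at M06-2X/def2-TZVP from the value at ωB97M-V/def2-TZVP.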